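`C=C/[CH:3]=[N+:1](/C)[CH2-:6].C/[CH:2]=[CH:5]\C(F)(F)F`

Exam question: trace this step along its path from the two partners to the ring, and state where its transition state lies and how high its barrier stands.

The ring in which the bonds change has five atoms, C3, N1 and C6 from one partner and C2 and C5 from the other, and the labels stand in the step as drawn: `C=C/[CH:3]=[N+:1](/C)[CH2-:6].C/[CH:2]=[CH:5]\C(F)(F)F>>C=C[C@H:3]1[N:1](C)[CH2:6][C@H:2](C)[C@@H:5]1C(F)(F)F`. The step drawn here, read from left to right, is a 1,3-dipolar cycloaddition of an azomethine ylide to an alkene.

In the first partner, N1 carries the positive charge and a methyl group and is joined by a double bond to C3, which bears the vinyl group; C6 is a methylene end with the negative charge, joined to N1. In the second partner, C2 and C5 are joined by a double bond; C2 bears a methyl group and C5 a trifluoromethyl group. Reading the two sides against each other, two bonds form, C3-C5 and C6-C2. Each new bond joins an end of the first partner's three-atom unit, C3 or C6, to one carbon of the second partner's double bond. C5-C2 drops to a single bond, and so does C3-N1. The product is a ring of five atoms carrying the vinyl group, the trifluoromethyl group and two methyl groups, and it has no formal charges. C3, C2 and C5 each bear four different groups in the product. The transition state is endo, with the methyl group on C2 as the reference group.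

Now the path itself. Along the path, unless something else is named, an energy here is an electronic energy at B3LYP-D3(BJ)/def2-SVP in the gas phase and a barrier is counted from the complex of the two partners, and the bond orders are of Wiberg's kind, in the IAO basis. The pairs to look at are C3 with C5 and C6 with C2: at 25% of the stretch of the path in which the bonds change, the electronic energy at B3LYP-D3(BJ)/def2-SVP in the gas phase is 3.7 kcal/mol above the complex of the two partners, with C3-C5 at 2.62 Å (bond order 0.16), C6-C2 at 2.40 Å (0.25).

Where on this stretch does the transition state lie? 30% of the stretch of the path in which the bonds change lies before the transition state. How far have the two forming bonds come there, by their bond orders? The two forming bonds have made 23% of their change in bond order at the transition state, on average: by that measure (under 40% early, over 60% late) it is early; where it lies on the way, in per cent of the stretch, is another measure. How high is the barrier at that transition state? The calculation puts it at a 3.9 kcal/mol barrier above the complex of the two partners, in electronic energy at B3LYP-D3(BJ)/def2-SVP in the gas phase. Beside it stands a 5.2 kcal/mol barrier above the complex of the two partners, in electronic energy at ωB97M-V/def2-TZVP//B3LYP-D3(BJ)/def2-SVP in the gas phase. The path runs in one stage.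

Back to C3 with C5 and C6 with C2: at 100% of the stretch of the path in which the bonds change, the electronic energy at B3LYP-D3(BJ)/def2-SVP in the gas phase is 40.0 kcal/mol below the complex of the two partners, with C3-C5 at 1.67 Å (bond order 0.89), C6-C2 at 1.57 Å (0.96). The point at 100% of that stretch is not the path's end: its energy stands 13.4 kcal/mol above the minimum at the product end of the path. For the whole step the calculation finds a -53.4 kcal/mol reaction energy between the minima at the two ends of the path, in electronic energy at B3LYP-D3(BJ)/def2-SVP in the gas phase. For steps of this kind the more reliable ωB97M-V/def2-TZVP puts the reaction energy about 9 kcal/mol lower than B3LYP-D3(BJ)/def2-SVP does, which would make it about -62 kcal/mol for this step.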